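Notes to self on the double hydrogen transfer from `CCCN` to `C=C`. What the forecaster could see: the drawn structures, the list of bonds that change, the level and the medium. What it could not see: any energy, any length, any bond order from the calculation.

The structures, read plainly. The labelled reaction is `[CH2:2]=[CH2:6].C[CH2:1][CH2:4]N>>[CH3:6][CH3:2].C/[CH:1]=[CH:4]/N`. Partner A is `C[CH2:1][CH2:4]N`, which bears C1, H4, C4 and H1, and partner B is `[CH2:2]=[CH2:6]`, which bears C2 and C6. C1 and C4 are neighbours in the chain. C4 carries the amino group and H4, C1 carries the methyl group and H1. C4-H4 breaks and C1-H1 breaks. C6-H4 forms and C2-H1 forms. In the drawings C4-C1 rises to a double bond and C6-C2 drops to a single bond. The products are `CC` and `C/C=C/N`. The reacting atoms form a ring of six atoms at the saddle point.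

Now the forecast, retold. The forecaster reasoned that six electrons move round a cyclic array, and it reasoned that such a group transfer should be thermally allowed. The forecaster argued that a saturated chain wins nothing special by giving up two hydrogens, so the driving force should be weak and the climb should be steep. It thought that the amino group would help through conjugation of its lone pair with the new double bond. It thought also that the amino group would make H4 hydride-like, so that stretching of its bond to C4 should come easier. The methyl group was expected to add only mild stabilisation. On the position of the saddle point, the forecaster reasoned that one pi bond is traded for another and that the bonds to hydrogen are broken and remade, so the energy change should be near neutral and the saddle point should sit in the middle of the path. For the lengths, the forecaster pictured the transfer of H4 to C6 as the more advanced one. It expected the bond from C1 to H1 to be stretched yet closer to its starting length.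

On to the calculation, geometry to begin with. For reference, the optimised reactant end has a C1-H1 distance of 1.10 Å at the reactant end of the path. At the saddle point the optimised structure has a C1-H1 distance of 1.33 Å at the transition state. The forecast of 1.32 Å for C1-H1 came out 0.01 Å too short, which counts as a hit. The new bond on the side of H4 comes next: the saddle point shows a C6-H4 distance of 1.35 Å. On that distance, the forecast of 1.42 Å for C6-H4 came out 0.07 Å too long, which counts as a hit. The other two, for completeness, are a C2-H1 distance of 1.43 Å and a C4-H4 distance of 1.40 Å.

How far along is everything? A convention is needed here: charges are IAO charges and bond orders are Wiberg bond orders in the IAO basis, at B3LYP-D3(BJ)/def2-SVP. By that count, the four forming and breaking bonds have made 49% of their change in bond order on average at the transition state. The computed measure of evenness is a synchronicity of 0.95 at the transition state. As for the form of the path, the path has a single stage. Where the saddle point sits: the blind forecast that the transition state would be central holds: the transition state is central.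

A side note on what the deformation costs: the level is ωB97M-V/def2-TZVP//B3LYP-D3(BJ)/def2-SVP in the gas phase and the energies are given in electronic energy, unless something else is named; a barrier is counted from the complex of the two partners. Split up by partner, the 49.4 kcal/mol of electronic energy to distort partner A, the 14.9 kcal/mol of electronic energy to distort partner B and the electronic interaction energy of -25.0 kcal/mol between them add up to the barrier of 39.3 kcal/mol in electronic energy above the separated molecules at B3LYP-D3(BJ)/def2-SVP in the gas phase.

The energy balance from end to end comes out as a -8.8 kcal/mol reaction energy in electronic energy between the minima at the two ends of the path at ωB97M-V/def2-TZVP//B3LYP-D3(BJ)/def2-SVP in the gas phase. At this level, that is more downhill than the near-neutral energy change the forecaster expected.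

Finally the height of the saddle point. A second functional on the same geometries yields a barrier of 49.8 kcal/mol in electronic energy above the complex of the two partners at M06-2X/def2-TZVP//B3LYP-D3(BJ)/def2-SVP in the gas phase. The number to keep is a barrier of 51.0 kcal/mol in electronic energy above the complex of the two partners at ωB97M-V/def2-TZVP//B3LYP-D3(BJ)/def2-SVP in the gas phase. Verdict for my calibration sheet: the blind forecast of 57.0 kcal/mol for the barrier in electronic energy above the complex of the two partners at ωB97M-V/def2-TZVP//B3LYP-D3(BJ)/def2-SVP in the gas phase came out 6.0 kcal/mol too high.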